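`Fc1ccc([C@@H:5]2[CH2:2][CH:3]=[N:6]2)cc1>>Fc1ccc(/[CH:5]=[N:6]/[CH:3]=[CH2:2])cc1`

`CC(=O)O[C@H:5]1[CH2:2][CH:3]=[N:6]1>>CC(=O)O/[CH:5]=[N:6]/[CH:3]=[CH2:2]`

The pair shown is made of two reactions of a single class: each time, from left to right as drawn, a four-electron ring opening of a 1-azetine.

One swap separates the two: the group on C5 is 4-fluorophenyl in the 4-fluorophenyl member and acetoxy in the acetoxy member. Left-hand side, in both members: a four-membered ring of three carbons and one nitrogen. Going round it: C5, C2, C3, N6, and back to C5, with the double bond between C3 and N6. Right-hand side, in both members: an open chain, running C5, N6, C3, C2, with a double bond at each end and a single bond in the middle. Now the bond changes. C2-C5 breaks, the one bond lost outright, and the four-membered ring goes with it. C3-N6 drops to a single bond. C2-C3 rises to a double bond, which leaves C2 as a methylene end. N6-C5 rises to a double bond. Where the changed group sits: the 4-fluorophenyl group is bonded to C5 through a ring carbon, the acetoxy group through its single-bonded oxygen. On the left-hand side, C5 is the ring atom that holds the C2-C5 bond. On the right-hand side, C5 is the chain end double-bonded to N6. Either way, the group stands directly on an atom whose bonds change.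

A reaction energy is, for both members, the difference between the reactant and the product, each at its lowest located minimum, left-hand side subtracted from right-hand side; a difference of 1.0 kcal/mol or less is too close to call; above that, the lower reaction energy is the more negative or less positive one; the four reaction energies are electronic energies, computed at B3LYP-D3(BJ)/def2-SVP; the same structures, those optimised in the gas phase, are used in both media.

Taken in the gas phase, the reaction energy is -16.2 kcal/mol in the 4-fluorophenyl member's case and -13.9 kcal/mol in the acetoxy member's; the 4-fluorophenyl member's reaction energy is the lower of the two, by 2.3 kcal/mol.

In a conductor-like polarizable continuum model of acetonitrile, -15.3 kcal/mol is computed as the reaction energy of the 4-fluorophenyl member, -13.0 kcal/mol as that of the acetoxy member: the 4-fluorophenyl member is lower in reaction energy by 2.3 kcal/mol.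

The acetoxy member's reaction energy less the 4-fluorophenyl member's equals the energy of an exchange on paper, in which the acetoxy member's reaction runs forwards and the 4-fluorophenyl member's backwards.

Putting the conductor-like model of acetonitrile in place of the gas phase shifts the 4-fluorophenyl member's reaction energy by +0.9 kcal/mol and the acetoxy member's by +0.9 kcal/mol; the difference is +2.3 kcal/mol both times: unchanged to the tenth.

From 264 reactions of this class 313 pairs were formed and counted: the median sizes are 0.9 kcal/mol for the shift of a reaction energy and 0.4 kcal/mol for the change of a difference; in eight pairs out of ten the change stays at 0.8 kcal/mol or less; ranking is possible in the gas phase for 232 pairs: in the conductor-like model of acetonitrile the ranking comes out the same in 218, opposite in none, too close to call in 14; this pair was itself counted for the class.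

If a further pair from the class is to be judged, take the difference in the conductor-like model of acetonitrile to be its value in the gas phase: within 0.8 kcal/mol of that value eight times out of ten; of the 232 ranked pairs the ranking survives in 218; for a single reaction energy the median shift is 0.9 kcal/mol: at least twice a difference's 0.4 kcal/mol; the 0.8 kcal/mol reflects how the differences scatter, not how accurate the continuum model is.

The rule holds exactly here: the difference is the same to the tenth at both settings; and the 4-fluorophenyl member keeps the lower reaction energy from the gas phase to the conductor-like model of acetonitrile.

How often such an estimate holds was counted on some computed cases of the class; for further cases it may hold less often.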